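Which bonds have to be made and broken in `CC(=O)OC[S:1]C.C1CC1[C:3](=[O:8])[O:7][OH:5]>>CC(=O)OC[S@:1](C)=[O:5].C1CC1[C:3]([OH:8])=[O:7]`? S1-O5 forms and H5-O8 forms, while O5-H5 breaks and O5-O7 breaks. The step drawn here, read from left to right, is an oxidation of a sulfide or thiophene at sulfur by a peracid.

What do you have on the left? The sulfide `CSCOC(C)=O` and the peracid `O=C(OO)C1CC1`. And what do you get on the right? The sulfoxide `CC(=O)OC[S@](C)=O` and the carboxylic acid `O=C(O)C1CC1`.

Start at the sulfur. In the sulfide, S1 carries two carbon groups and no oxygen. One is a methyl group, the other a methylene group. What hangs on that methylene carbon? The single-bonded oxygen of an ester group, and the ester group ends in a methyl group of its own. On the right, S1 still carries both carbon groups and bears O5 as well. The sulfoxide is drawn with one definite configuration at sulfur.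

Now read along the peracid. C3 is bonded directly to a cyclopropyl group, a ring of three carbon atoms. The same C3 has a double bond to O8 and a single bond to O7. O7 is bonded to O5, and O5 bears H5. You can walk the whole reacting chain in one line: O8, C3, O7, O5, H5.

What becomes of each atom in that chain? Count the partners of O5. On the left they are O7 and H5; on the right S1 stands alone as its partner. O5 is the oxygen atom that passes from the peracid to the sulfur. H5 moves to the other end of the chain and comes to rest on O8.

What about the carbon between them? O7-C3 rises to a double bond, and C3-O8 drops to a single bond. The acid on the right therefore has O7 as its carbonyl oxygen, and O8, now bearing the former H5, as its hydroxyl oxygen. The two oxygen atoms on C3 have traded roles. The cyclopropyl group stays bonded to C3 throughout, and the methyl, methylene and ester groups stay bonded as drawn. All the change lies in the atoms with labels.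

Counted from the complex of the two partners, the energies are electronic, at B3LYP-D3(BJ)/def2-SVP in the gas phase; how far a bond has come is measured by the share made of its change in Wiberg bond order from end to end of the path. The step has a barrier of 14.4 kcal/mol and a reaction energy of -38.2 kcal/mol. At the saddle point S1-O5 measures 2.14 Å (bond order 0.46), H5-O8 measures 1.65 Å (bond order 0.14), O5-H5 measures 1.01 Å (bond order 0.72) and O5-O7 measures 1.84 Å (bond order 0.50). 27%: so far, on the mean, the four forming and breaking bonds have come at the saddle point; over 74 steps of the class, computed alike, the median is 26%, and the middle eight tenths run from 22% to 32%: this step lies inside that span. These steps split at their median reaction energy, -41.7 kcal/mol: the more downhill half has its saddle points at a median of 24%, the other half at 28%: in this class the bonds have come less far at the saddle points of the more downhill steps; this step is of the less downhill half. Three classes, computed alike and ordered by their median reaction energies, each with that median and, behind it, the median of how far the bonds have come at its saddle points: this step's class, 74 steps: -41.7 kcal/mol, 26%; a 1,3-dipolar cycloaddition of a nitrone to an imine, 39 steps: -12.6 kcal/mol, 44%; an azide-tetrazole ring closure, 383 steps: +0.9 kcal/mol, 36%. A next step of this step's class has 6 points to allow for around the class's median: eight of ten or more of its steps keep within that; less far the more downhill that next step is. Oxidised sulfur needs a larger basis than def2-SVP. On the same geometries the more reliable ωB97M-V/def2-TZVP gives this step a reaction energy of -47.2 kcal/mol. At ωB97M-V/def2-TZVP the median reaction energy for this step's class would be about -52 kcal/mol in place of -41.7 kcal/mol. At ωB97M-V/def2-TZVP the median reaction energy for the azide-tetrazole ring closure would be about -5 kcal/mol in place of +0.9 kcal/mol, so over half of the steps counted for it are downhill, not uphill.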